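Which bonds have to be made and which broken, by atom label, in `[H]/N=[CH:3]\[O:1][C:7](=O)[OH:5]>>O=[C:7]=[O:1].[H]/N=[CH:3]\[OH:5]`? A carbon-oxygen bond forms, two carbon-oxygen bonds break and a carbon-oxygen single bond becomes a double bond: this step and the other members of its class, steps that start from one molecule, taken from two public data sets and computed anew, share this pattern of bonds. Of a structure only the changing bonds, and which of them have an atom in common, decide on membership; 10 non-hydrogen atoms is the largest member's size. The starting material is one small molecule with a nitrogen at one end and a carbonic acid unit at the other. The nitrogen carries one hydrogen and is double-bonded to C3. C3 carries a hydrogen of its own and a single bond to O1, the oxygen that links it to C7. C7 bears a double-bonded oxygen besides O1 and O5, and O5 carries a hydrogen. The new bond is C3-O5, between the carbon at the nitrogen end and the hydroxyl oxygen of the acid end. C3-O1 and C7-O5 break, and C7-O1 rises to a double bond. The reacting atoms C3, O1, C7 and O5 form a ring of four atoms at the saddle point. The products are two molecules. C3 now bears O5 with its hydrogen, in formimidic acid, and C7 now bears O1 and its other oxygen through two double bonds, in carbon dioxide. One level throughout, B3LYP-D3(BJ)/def2-SVP, gas phase, geometries and harmonic frequencies included; in this class one molecule passes through the saddle point; each barrier is taken from the minimum at the reactant end of the path. To the electronic barrier is added the change in zero-point energy, the energy that a molecule's vibrations keep even at absolute zero. This step has an electronic barrier of 50.3 kcal/mol; with zero-point energy it stands at 47.5 kcal/mol: a correction of -2.8 kcal/mol. 110 steps counted for the class: a median correction of -2.7 kcal/mol, four in five between -3.4 kcal/mol and -1.6 kcal/mol; this step's correction lies inside that range. For a further step of the class: its electronic barrier less 2.7 kcal/mol, margin 1.1 kcal/mol: enough in at least four of five counted steps. On this step the rule predicts 47.6 kcal/mol, the calculation finds 47.5 kcal/mol, 0.1 kcal/mol away, inside the margin.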